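Start at the reactant end of the path, with the nitrile oxide `C#[N+][O-]` and the aldehyde `O=Cc1cccc(OC(F)(F)F)c1` as the two partners. With labels on the reacting atoms, the step is drawn as `[CH:8]#[N+:7][O-:4].FC(F)(F)Oc1cccc([CH:2]=[O:5])c1>>FC(F)(F)Oc1cccc([C@@H:2]2[O:4][N:7]=[CH:8][O:5]2)c1`. The step drawn here, read from left to right, is a 1,3-dipolar cycloaddition of a nitrile oxide to a carbonyl group.

Read the scheme the way you read any scheme before planning a reaction, one partner at a time. In the small partner, C8 carries one hydrogen and a triple bond to N7. N7 carries the formal positive charge, and O4, attached to N7, carries the formal negative charge. In the other partner, C2 is the aldehyde carbon, doubly bonded to O5 and attached to a benzene ring. That ring has a trifluoromethoxy group in the meta position, and the drawing leaves both the ring and that group untouched.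

Now the right-hand side. The product has a five-membered ring. Walking round it, the atoms are C2, O4, N7, C8 and O5. C2 now carries both oxygens and one hydrogen as well as the benzene ring, so it is a stereocentre. Two bonds form: C8-O5 and O4-C2. The carbon of the small partner ends up on the carbonyl oxygen, and the oxygen of the small partner ends up on the carbonyl carbon. O5-C2 drops to a single bond. C8-N7 is drawn triple on the left and double on the right. The formal charges on N7 and O4 are gone from the right-hand drawing.

Now to the numbers. What follows is electronic energy at B3LYP-D3(BJ)/def2-SVP in the gas phase, with each barrier counted from the complex of the two partners, wherever nothing else is named. Bond orders are Wiberg bond orders in the IAO basis.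

Look at C8-O5 and O4-C2. Once 24% of the stretch of the path in which the bonds change lies behind, the electronic energy at B3LYP-D3(BJ)/def2-SVP in the gas phase has come to 17.8 kcal/mol above the complex of the two partners; C8-O5 measures 2.08 Å (bond order 0.18), O4-C2 measures 2.31 Å (0.16).

Where on the way to C8-O5 and O4-C2 does the transition state lie? The transition state comes at 38% of the stretch of the path in which the bonds change.

How high does the transition state with C8-O5 and O4-C2 forming stand? The calculation puts it at a 20.4 kcal/mol barrier above the complex of the two partners, in electronic energy at B3LYP-D3(BJ)/def2-SVP in the gas phase. Beside it stands a 21.0 kcal/mol barrier above the complex of the two partners, in electronic energy at ωB97M-V/def2-TZVP//B3LYP-D3(BJ)/def2-SVP in the gas phase.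

How far have C8-O5 and O4-C2 come there? At the transition state the two forming bonds stand, on average, at 31% of their change in bond order; under 40% counts as early and over 60% as late, so it is early; the per cent of the stretch measures something else, the place on the way. The path runs in one stage.

Look again at C8-O5 and O4-C2. Once 74% of the stretch of the path in which the bonds change lies behind, the electronic energy at B3LYP-D3(BJ)/def2-SVP in the gas phase has come to 0.1 kcal/mol below the complex of the two partners; C8-O5 measures 1.44 Å (bond order 0.92), O4-C2 measures 1.89 Å (0.63).

From the point at 74% of that stretch the energy has 19.8 kcal/mol yet to fall to the minimum at the product end of the path. The step comes out at a reaction energy of -19.9 kcal/mol between the minima at the two ends of the path, in electronic energy at B3LYP-D3(BJ)/def2-SVP in the gas phase. This step's reaction energy is better taken from ωB97M-V/def2-TZVP, which on the same geometries gives -29.7 kcal/mol.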